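How high is the barrier to turning a ring amide about its carbonyl-nitrogen bond, when the ring and the acyl group change? Both geometries and energies were computed with OrbMol v2 (a neural network potential). Case A is drawn as `[CH2:3]1C(C[C@H:1](C)[N:6]1[C:4](=[O:2])[C@H:5](CCC(N1CCN(C(c2ccc(cc2)F)c2ccc(F)cc2)CC1)=O)N)=C`. Case B is drawn as `NCCCCN([C@H]1CCCc2cccnc21)C[C@@H]1[CH2:12][N:13]([C:9]([c:8]2occ[cH:10]2)=[O:11])[CH2:7]CN1`. Each shows a rotation around the bond from carbon to nitrogen of a tertiary amide. In case A the acyl carbon C4 carries the carbonyl oxygen O2 and joins N6, a pyrrolidine nitrogen; the ring neighbours of N6 are C3, a methylene group, and C1, which bears a methyl group. In case B the acyl carbon C9 carries O11 and joins N13, a piperazine nitrogen, whose ring neighbours C7 and C12 are both methylene groups. The moving part is alike in this much: a carbonyl carbon on a ring nitrogen that holds no hydrogen, with a ring carbon on each side of that nitrogen. It differs in the ring, in the methyl group at C1, and in the third group on the carbonyl carbon: C5 of case A is a saturated carbon bearing an amino group and a chain, while C8 of case B belongs to a furan ring. Further out, case A ends in a piperazine amide with a pair of fluorophenyl groups, and case B in a tertiary amine with an aminobutyl arm and a tetrahydroquinoline. The molecules differ in more than the groups next to the axis. In the form it leaves C3 of case A stands on the side of O2, and in the form it reaches C1 does. In the form it leaves C4-N6 of case A is 1.35 Å, at the saddle point 1.43 Å, in the form it reaches 1.36 Å. A turn about C4-C5 of case A comes with the motion. OrbMol v2 aims to copy ωB97M-V with def2-TZVPD. The side of O11 of case B is held by C7 in the form it leaves and by C12 in the form it reaches. C9-N13 of case B is 1.36 Å in the form it leaves, 1.43 Å at the saddle point and 1.36 Å in the form it reaches. The total of the bond angles around N13 of case B is 360° in the form it leaves, about 335° at the saddle and 359° in the form it reaches. At the transition state both groups on N13 of case B lean toward O11, one on each face of the carbonyl plane. C9-C8 of case B turns as well on the way. C9-C8 of case B moves from 1.49 Å through 1.46 Å at the saddle to 1.49 Å. The tilt about C9-C8, counted from flat, of case B moves from about 35° through about 5° at the saddle to about 45°. Numbers mean gas-phase electronic energy, counted from the first minimum. The calculation gives a 19.1 kcal/mol barrier for case A and a barrier of 14.0 kcal/mol for case B. Each barrier comes from one starting conformer only. The step of case A ends 6.5 kcal/mol above its start. Counted from the start, the final form of case B is 2.3 kcal/mol higher. Each molecule has one located transition state here, and others may exist. The profile also gives 11.7 kcal/mol for the reverse step of case B. Case A has the higher barrier, 5.1 kcal/mol above that of case B.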